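What does changing the kind of calculation do to the barrier of this step, and what should I allow for on the next step of its kind?

Start with the groups on the reacting atoms in `C[Si](C)(C)C/C=[C:9]1\[CH2:1][C:5](=O)[O:4]1>>C[Si](C)(C)CC=[C:9]=[CH2:1].O=[C:5]=[O:4]`: C1 is a methylene carbon, C5 carries a carbonyl oxygen, and C9 carries an exocyclic double bond to a carbon that bears one hydrogen and a trimethylsilylmethyl group. As drawn, from left to right, this step is a loss of carbon dioxide from a 4-alkylidene beta-lactone to an allene. The ring of the reactant `C[Si](C)(C)C/C=[C:9]1\[CH2:1][C:5](=O)[O:4]1` is four-membered. Within it, C9 is bonded to O4 and to C1, and C5 closes the ring by its bonds to the same two atoms. Two ring bonds break: C1-C5 and O4-C9. C1-C9 rises to a double bond, and C5-O4 rises to a double bond. One product is the allene `[CH2:1]=[C:9]=CC[Si](C)(C)C`, where C9 now bears two double bonds and C1 is a terminal methylene. The other is carbon dioxide `O=[C:5]=[O:4]`, where C5 bears O4 and the former carbonyl oxygen, each by a double bond.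

Geometries from B3LYP-D3(BJ)/def2-SVP; on them electronic energies in the gas phase, barriers from the reactant at its lowest located minimum. Between B3LYP/def2-SVP and B3LYP-D3(BJ)/def2-SVP this step's barrier moves by -0.2 kcal/mol: from 46.7 kcal/mol to 46.5 kcal/mol. For that change the class's median is -0.8 kcal/mol over 60 steps computed alike; eight of ten lie between -1.4 kcal/mol and -0.4 kcal/mol; this step lies over the upper end of that span. An estimate for a next step of the class computed alike: its barrier at B3LYP/def2-SVP and the class's median on top, 0.6 kcal/mol either way, for the barrier at B3LYP-D3(BJ)/def2-SVP; eight of ten or more of the counted steps bear that out. 0.2 kcal/mol is this step's miss with nothing added, 0.6 kcal/mol its miss with the median added (46.7 kcal/mol gives 45.9 kcal/mol, against 46.5 kcal/mol at B3LYP-D3(BJ)/def2-SVP); the second is within the allowance; for this one step adding the median widens the miss; the allowance is the greater distance from the median to an end of the span, so a step past the end nearer the median may still lie within it. This step is itself among the 60 steps counted.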